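The reactant side as drawn is an imidate ester: a carbon bearing a methyl group, doubly bonded to a nitrogen that carries one hydrogen, and singly bonded to an oxygen. That oxygen holds a methylene group, and the methylene holds an aldehyde. The whole change is `[H]/[N:4]=[C:5](\C)[O:7][CH2:3][CH:1]=[O:9]>>C[C:5]([NH:4][O:9][CH:1]=[CH2:3])=[O:7]`. One bond forms, N4-O9, and one bond breaks, O7-C3; the product as drawn is an acetamide whose nitrogen carries a vinyloxy group.

The Wiberg bond orders (IAO basis, at B3LYP-D3(BJ)/def2-SVP) of the bonds that change, each at the reactant end of the path, at the transition state and at the product end: N4-O9 0.01, 0.43, 0.98; O7-C3 0.94, 0.22, 0.00; C5-N4 1.84, 1.31, 1.12; C5-O7 1.06, 1.56, 1.78; C3-C1 0.97, 1.49, 1.90; C1-O9 1.94, 1.42, 1.02.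

O7-C3 is the link between the ester oxygen and the methylene carbon, and N4-O9 joins the imine nitrogen to the aldehyde oxygen across a ring of six reacting atoms. The calculation finds that at the transition state O7-C3, which breaks, has gone through 76% of its change in bond order, the most among the bonds that form or break, and N4-O9, which forms, through 43%, the least. The transition state has a single imaginary frequency of 379i cm-1; the stretching of the two forming and breaking bonds in that mode is shared about evenly: O7-C3 50%, N4-O9 50%.

The IAO charges on the labelled atoms, at B3LYP-D3(BJ)/def2-SVP, in e, again at the reactant end of the path, the transition state and the product end: N4 -0.50, -0.32, -0.18; C5 0.36, 0.40, 0.43; O7 -0.34, -0.40, -0.44; C3 -0.09, -0.18, -0.36; C1 0.27, 0.14, 0.08; O9 -0.37, -0.33, -0.24.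

C1 is the aldehyde carbon, placed between the methylene carbon C3 and the carbonyl oxygen O9. In the computed charges, among the labelled atoms C1 has become more negative by 0.13 e on the way to the transition state, more than any other. N4 is the nitrogen of the imidate, which keeps its hydrogen and its neighbour C5 on both sides of the drawing. By the same count, the largest shift toward positive charge among the labelled atoms on the way to the transition state is N4's: 0.18 e. Added up over the changing bonds that end at one atom, the Wiberg orders at the reactant end of the path, at the transition state and at the product end come to: C1 (C3-C1 and C1-O9): 2.91, 2.91, 2.92, the same within 0.10 at all three; N4 (N4-O9 and C5-N4): 1.85, 1.74, 2.10, lowest at the transition state.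

For the passage from the imidate ester to the vinyloxy amide the computed result is a barrier of 74.6 kcal/mol in electronic energy above the minimum at the reactant end of the path at ωB97M-V/def2-TZVP//B3LYP-D3(BJ)/def2-SVP in the gas phase.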